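This discussion treats a single calculated path. At its reactant end stand two separate molecules, the nitrone `C/[CH:1]=[N+:5](/C)[O-:8]` and the alkene `C[C:6](C(F)(F)F)=[CH2:4]`. With labels on the reacting atoms, the whole step is `C/[CH:1]=[N+:5](/C)[O-:8].C[C:6](C(F)(F)F)=[CH2:4]>>C[C@H:1]1[N:5](C)[O:8][C@:6](C)(C(F)(F)F)[CH2:4]1`. As drawn, from left to right, this step is a 1,3-dipolar cycloaddition of a nitrone to an alkene. In what follows, by bond order is meant the Wiberg bond order in the IAO basis.

Consider the nitrone. C1 carries a methyl group and a hydrogen and is double-bonded to N5. N5 carries a second methyl group and is bonded to O8, and as drawn the formal positive charge stands on N5 and the formal negative charge on O8. In the alkene, C4 is a methylene end, double-bonded to C6, and C6 carries a methyl group and the trifluoromethyl group.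

Two bonds form in the drawing. C1-C4 joins the substituted carbon of the nitrone to the methylene end of the alkene, and O8-C6 joins the nitrone oxygen to the alkene carbon that bears the trifluoromethyl group. The product `C[C@@H:1]1[CH2:4][C@@:6](C)(C(F)(F)F)[O:8][N:5]1C` contains a ring of five atoms, running C1, N5, O8, C6, C4 and back to C1, and its formal charges are gone. C1-N5 drops to a single bond, and C4-C6 drops to a single bond. N5-O8 is drawn as a single bond on both sides. The drawn product has two stereocentres, C1 and C6. The transition state of this path is exo. Endo and exo go by the alkene's methyl group here, and not by its trifluoromethyl group.

The path runs in one stage. Unless something else is named, an energy here is an electronic energy at B3LYP-D3(BJ)/def2-SVP in the gas phase and a barrier is counted from the complex of the two partners. Where does the transition state lie? The transition state lies at 47% of the stretch of the path in which the bonds change. The atoms to look at are C1 and C4, and O8 and C6. 47% into the stretch of the path in which the bonds change, the electronic energy at B3LYP-D3(BJ)/def2-SVP in the gas phase stands at 14.1 kcal/mol above the complex of the two partners; C1-C4 is 2.14 Å long (bond order 0.42), O8-C6 is 2.15 Å long (0.31).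

How high is the barrier? The calculation finds a barrier that comes to 14.1 kcal/mol in electronic energy above the complex of the two partners at B3LYP-D3(BJ)/def2-SVP in the gas phase. Beside it stands a barrier that comes to 18.1 kcal/mol in electronic energy above the complex of the two partners at ωB97M-V/def2-TZVP//B3LYP-D3(BJ)/def2-SVP in the gas phase. Is the transition state early or late? Early or late is judged here by the bond orders: on average the two forming bonds have come 38% of their way at the transition state (early under 40%, late over 60%), which makes it early; the place on the way, in per cent of the stretch, is a second measure.

Beyond the transition state, how long are C1-C4 and O8-C6? 98% into the stretch of the path in which the bonds change, the electronic energy at B3LYP-D3(BJ)/def2-SVP in the gas phase stands at 14.3 kcal/mol below the complex of the two partners; C1-C4 is 1.58 Å long (bond order 0.95), O8-C6 is 1.59 Å long (0.84). From the point at 98% of that stretch the energy has 8.1 kcal/mol yet to fall to the minimum at the product end of the path. The path has a -22.4 kcal/mol reaction energy in electronic energy between the minima at the two ends of the path at B3LYP-D3(BJ)/def2-SVP in the gas phase.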